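The forecaster thought at once of a ring contraction, and it expected a costly one. The reactant `C[C@@H:5]1C[C:2](N)=[C:3](O)[C:7]1=[O:1]` is a five-membered ring in which the methyl-bearing carbon C5 is bonded to the carbonyl carbon C7. In the product `C[C@@H:5]1C[C@@:2]1(N)[C:3](O)=[C:7]=[O:1]` C5 is bonded to the amino-bearing carbon C2, the ring has three members, and C3, C7 and O1 stand outside it as a cumulated chain.

What has to happen to the bonds? C5-C2 forms and C5-C7 breaks. C3-C2 drops to a single bond, and C3-C7 rises to a double bond. The reacting atoms C5, C2, C3 and C7 make up a ring of four.

Where on the path should the saddle point lie? The forecaster reasoned that the conjugation of the amino and hydroxyl groups with the carbonyl group would be given up once C2 becomes saturated. It reasoned that the product would have to pay for a small ring and for a ketene of no special stability. The step was therefore expected to cost much energy, and the transition state was expected to look like the product.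

What lengths go with that picture? The forecaster pictured C5 bridging both carbons at once. The new bond should then be longer than a normal single bond yet clearly a bond in the making, and the old bond should be stretched while still interacting.

How high should the barrier be? The forecaster thought that the amino group would offer scant relief once conjugation was broken. It expected the height to be that of cutting a ring bond between two carbons against conjugation.

Now the geometry. The calculation gives a saddle point with lengths of 1.92 Å for C5-C2 and 2.29 Å for C5-C7 at the transition state, and its vibrational analysis shows a single imaginary frequency of 423i cm-1.

How far have the bonds changed there? Here by bond order is meant the Wiberg bond order in the IAO basis, by charge the IAO charge. The calculation finds that C5-C2 has made 49% of its change in bond order at the transition state, and that C5-C7 has made 73% of its change in bond order. As for the course of the path, along the path the bonds change in one stage.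

Then the energy. For the convention, what follows is electronic energy at B3LYP-D3(BJ)/def2-SVP in the gas phase wherever nothing else is named, with each barrier counted from the minimum at the reactant end of the path. The calculation gives a barrier of 81.9 kcal/mol in electronic energy above the minimum at the reactant end of the path at B3LYP-D3(BJ)/def2-SVP in the gas phase. For the step as a whole it gives a reaction energy of 57.8 kcal/mol in electronic energy between the minima at the two ends of the path at B3LYP-D3(BJ)/def2-SVP in the gas phase.

The verdicts come item by item. On the forming bond: the blind forecast of 1.85 Å for C5-C2 at the transition state came out 0.07 Å too short, which counts as a hit. On the breaking bond: the forecast of 2.15 Å for C5-C7 came out 0.14 Å too short, which counts as a hit. On the position of the saddle point: the blind forecast that the transition state would be late holds: the saddle point is late. On the barrier: the blind forecast of 62.0 kcal/mol for the barrier in electronic energy above the minimum at the reactant end of the path at B3LYP-D3(BJ)/def2-SVP in the gas phase came out 19.9 kcal/mol too low.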